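`C[C:8]1=[CH:4][CH:5]=[CH:9]C1.C1COC([CH:1]=[O:6])O1`

At the saddle point, the reacting atoms form a ring of six: C8, C4, C5, C9, C1 and O6. The reaction as drawn is `C[C:8]1=[CH:4][CH:5]=[CH:9]C1.C1COC([CH:1]=[O:6])O1>>C[C@@:8]12C[C@@H:9]([CH:5]=[CH:4]1)[C@@H:1](C1OCCO1)[O:6]2`. As drawn, from left to right, this step is a hetero-Diels-Alder reaction of a diene with a heterodienophile.

Which bonds have to change? In the diene, C8 carries the methyl group and is doubly bonded to C4, while C5 is doubly bonded to C9. The aldehyde group supplies C1 and O6, and C1 also carries the five-membered ring with two oxygens. Two bonds form: C9-C1 and C8-O6. C9-C5 drops to a single bond, C4-C8 drops to a single bond, and C1-O6 drops to a single bond. C5-C4 rises to a double bond. The product is a bridged bicycle in which the old ring methylene group links C8 and C9. The transition state is endo.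

Where was this saddle point located? The saddle point and the minima on both sides were optimised at B3LYP-D3(BJ)/def2-SVP in gas phase, and every other level here is a single point on those geometries. What number does each level put on the barrier, and how far does each stand from the geometry's own level?

What does the geometry's own level give? Unless something else is named, an energy here is an electronic energy at B3LYP-D3(BJ)/def2-SVP in the gas phase and a barrier is counted from the separated molecules. The calculation arrives at a barrier that comes to 5.8 kcal/mol above the separated molecules, in electronic energy at B3LYP-D3(BJ)/def2-SVP in the gas phase. For the step from end to end, it gives a -16.6 kcal/mol reaction energy between the separate, relaxed molecules of the two sides, in electronic energy at B3LYP-D3(BJ)/def2-SVP in the gas phase.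

What happens with the same functional and another basis set, at B3LYP-D3(BJ)/6-31G(d)? This single point yields a barrier that comes to 5.6 kcal/mol above the separated molecules, in electronic energy at B3LYP-D3(BJ)/6-31G(d)//B3LYP-D3(BJ)/def2-SVP in the gas phase. The two sides of the reaction stand apart by a -16.4 kcal/mol reaction energy between the separate, relaxed molecules of the two sides, in electronic energy at B3LYP-D3(BJ)/6-31G(d)//B3LYP-D3(BJ)/def2-SVP in the gas phase. Set against B3LYP-D3(BJ)/def2-SVP, B3LYP-D3(BJ)/6-31G(d)//B3LYP-D3(BJ)/def2-SVP moves the barrier, counted from the separated molecules, by 0.2 kcal/mol: the two values count as about the same; both barriers are in electronic energy in the gas phase.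

Now the basis set stays and the functional changes: what does M06-2X/6-31G(d) give? For the saddle point, this single point has a barrier that comes to 7.5 kcal/mol above the separated molecules, in electronic energy at M06-2X/6-31G(d)//B3LYP-D3(BJ)/def2-SVP in the gas phase. For the whole step, it has a -23.1 kcal/mol reaction energy between the separate, relaxed molecules of the two sides, in electronic energy at M06-2X/6-31G(d)//B3LYP-D3(BJ)/def2-SVP in the gas phase. Set against B3LYP-D3(BJ)/def2-SVP, M06-2X/6-31G(d)//B3LYP-D3(BJ)/def2-SVP raises the barrier, counted from the separated molecules, by 1.7 kcal/mol; both barriers are in electronic energy in the gas phase.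

One level remains, and it differs from the geometry's own in both functional and basis set: what does PBE0-D3(BJ)/def2-TZVP give? The same saddle point here comes out with a barrier that comes to 7.2 kcal/mol above the separated molecules, in electronic energy at PBE0-D3(BJ)/def2-TZVP//B3LYP-D3(BJ)/def2-SVP in the gas phase. The step from end to end comes out with a -18.5 kcal/mol reaction energy between the separate, relaxed molecules of the two sides, in electronic energy at PBE0-D3(BJ)/def2-TZVP//B3LYP-D3(BJ)/def2-SVP in the gas phase. Set against B3LYP-D3(BJ)/def2-SVP, PBE0-D3(BJ)/def2-TZVP//B3LYP-D3(BJ)/def2-SVP raises the barrier, counted from the separated molecules, by 1.4 kcal/mol; both barriers are in electronic energy in the gas phase.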